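What can be read off the drawn structures before any number is asked for? The first reactant, `O=C1C[CH2:7][C:2]1=[CH2:8]`, is a four-membered ring. It holds a carbonyl carbon, two methylene groups and C2, and C2 sits next to the carbonyl carbon. C2 also carries an exocyclic methylene group, C8, one of whose hydrogens is H8. The ring methylene C7 is bonded to C2. The second reactant, `[NH:1]=[CH2:6]`, is the parent imine, with N1 doubly bonded to C6.

Which bonds must change to give `O=C(C[CH2:7][CH2:6][NH2:1])[C:2]#[CH:8]`? C6-C7 forms and N1-H8 forms. C7-C2 breaks, which opens the ring, and C8-H8 breaks. In the product C2 and C8 share a triple bond, and C6 and N1 share a single one. The reacting atoms form a ring of six atoms at the transition state.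

What would one expect without a computer? The forecaster reasoned that cleaving a ring carbon-carbon bond and a strong vinylic bond to hydrogen should be costly. It thought that opening the small ring and the neighbouring carbonyl group would soften this cost, and that the nitrogen should accept hydrogen readily. The forecaster pictured H8 closer to C8 than to N1, with the bond to carbon expected to be stretched. It judged that C8-H8 would have lost a greater share of its bond order than N1-H8 would have acquired.

The saddle point and the energies are the RGD1 data set's: electronic energies at B3LYP-D3/TZVP in the gas phase, each side as the set optimised it, each molecule on its own. The set assigned the saddle point to this reaction with a trained classifier and reports no path followed from it at a DFT level. Bond orders (Wiberg, IAO basis) and IAO charges are ours, at B3LYP-D3(BJ)/def2-SVP on the set's geometries.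

Where do the four atom pairs stand? The optimised saddle point has lengths of 2.44 Å for C6-C7 and 1.13 Å for N1-H8 and 2.21 Å for C7-C2 and 1.60 Å for C8-H8 at the transition state. On the hydrogen's distance from nitrogen, the forecast of 1.40 Å for N1-H8 is 0.27 Å longer than the calculated value. The forecast of 1.30 Å for C8-H8 is 0.30 Å shorter than the calculated value.

How far has each bond changed in bond order? For the hydrogen transfer, C8-H8 has made 74% of its change in bond order, and N1-H8 has made 68% of its change in bond order. As to these two bonds, the blind forecast that C8-H8 would be further along than N1-H8 at the transition state has the numbers leaning in its favour: they put C8-H8 ahead, though not by enough on every measure for a firm call. For the carbon skeleton, C7-C2 has made 58% of its change in bond order at the transition state, and C6-C7 has made 32% of its change in bond order. Comparing the two breaking bonds, at the transition state, C8-H8 is further along than C7-C2. For the new carbon-carbon bond, at the transition state, C6-C7 is less advanced than C7-C2. Where does that place the saddle point between the two sides? This is a central transition state.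

How high is the climb? The calculation gives a barrier above the separate reactants that comes to 75.2 kcal/mol. With regard to that height, the blind forecast of 40.0 kcal/mol for the barrier lies 35.2 kcal/mol under the calculated value. How do the two sides compare? The computed energies yield a reaction energy that comes to -7.7 kcal/mol. The way back therefore faces what? It faces a reverse barrier above the product that comes to 82.9 kcal/mol.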